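The bonds that form and break come first here, and the step itself is where they are read: `[CoH:3]<-1(<-[C-]#[O+])(<-[P:1](c2ccccc2)(c2ccccc2)c2ccccc2)(<-[C-:2]#[O+])<-[CH:6](=[CH2:5]1)Cn1c(=O)n2c(cnc2C)cn1>>[Co:3](<-[C-]#[O+])(<-[P:1](c1ccccc1)(c1ccccc1)c1ccccc1)([C@@H:6]([CH3:5])Cn1c(n2c(C)ncc2cn1)=O)<-[C-:2]#[O+]`. C5-H3 forms while Co3-H3 and Co3-C5 turn into an agostic contact. What happens here is a hydride shift from cobalt to the end carbon of a bound alkene.

In the start of the drawing, Co3 carries H3 as a terminal hydride, and the alkene C6-C5 sits on the metal side-on, with both carbons attached. C5 is the end carbon, a methylene, and C6 is the inner carbon, with one hydrogen and a methylene arm. That arm ends in a fused bicyclic heteroaromatic group with a ring carbonyl and a methyl group. At the start Co3 bears triphenylphosphine and two carbon monoxide ligands. Among these, P1 labels the phosphorus, and C2 labels the carbon of one carbonyl ligand. In the end structure C5 has become a methyl group, C6 is an alkyl carbon attached to Co3 and a stereocentre, and the fused group stays unchanged at the end of its arm. The moving atom is H3, and C5 and C6 follow it.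

The neural network potential OrbMol v2 yielded the energies and coordinates; OrbMol v2 imitates ωB97M-V/def2-TZVPD, and a small network trained at this level on similar steps corrected geometries and energies alike.

The drawing leaves several matters open. What spin does the complex carry? All three points were treated with paired spins, as a singlet. How does the alkene lie against the bond that supplies its hydrogen? The alkene starts turned across the bond from Co3 to H3 and has not fully lined up at the transition state. Where does the phosphine stand relative to the moving hydrogen? At the start P1 stands beside H3 on Co3, and at the end it still stands beside H3. Does anything still tie H3 and C5 to the metal once the shift is done? The drawing omits it, but at the end H3 and C5 are still held by Co3, an agostic contact.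

Now comes the shape at the three points, beginning with the hydrogen in transit. C5-H3 is 1.66 Å in the transition structure and 1.16 Å in the second minimum. Co3-H3 goes from 1.47 Å in the first minimum to 1.49 Å in the transition structure and to 1.74 Å in the second minimum. The angle Co3-H3-C5 is 83° at the transition state. The metal's hold on the end carbon comes next: Co3-C5 moves from 2.05 Å in the first minimum to 2.09 Å in the transition state and to 2.20 Å in the second minimum. The carbon pair passes from alkene to alkyl: in the first minimum C6-C5 is 1.39 Å, at the saddle point 1.41 Å, in the second minimum 1.50 Å. The inner carbon becomes the alkyl carbon on the metal: Co3-C6 is 2.04 Å at the saddle point and 1.95 Å in the second minimum. The labelled carbonyl stays on Co3 throughout: in the first minimum Co3-C2 is 1.81 Å, at the saddle point 1.77 Å, in the second minimum 1.75 Å.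

The measure is gas-phase electronic energy, from the starting minimum. The shift has to pass an activation barrier of 9.7 kcal/mol. The barrier comes from one initial conformer. The step ends 1.0 kcal/mol below its start. Zero-point energy is left out of the electronic energies, while a hydrogen moves in this step.

Which alternatives entered the search? Forms with the ligands rearranged were not computed. No other reactive group of the molecule was examined. The drawing fixed which carbon ends on cobalt, and the calculation did not choose it.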